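In the diene `C=CC(=C)F`, written with labels as `F[C:1]([CH:7]=[CH2:8])=[CH2:9]`, the fluorine atom sits on C1, an inner carbon of the four-carbon chain; C9 is the methylene end attached to C1, and C8 is the methylene end attached to the unsubstituted C7. In its partner `O=C/C=C/c1ccco1`, with labels `O=C/[CH:6]=[CH:3]/c1ccco1`, the reacting double bond C6-C3 carries an aldehyde group on C6 and a furyl ring on C3, on opposite sides of the double bond as drawn. The product `O=C[C@H]1CC=C(F)C[C@@H]1c1ccco1` is a cyclohexene.

Reading from one side of the equation to the other, C8-C6 forms and C9-C3 forms. C8-C7 drops to a single bond, C1-C9 drops to a single bond, and C6-C3 drops to a single bond, while C7-C1 rises to a double bond that keeps the fluorine on C1. The fluorinated end of the diene thus joins the furyl-bearing carbon, and the aldehyde-bearing carbon joins C8. At the saddle point the reacting atoms form a ring of six atoms, the arrangement is endo, and the diene is s-cis.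

How high is the barrier of this step, and how does the number depend on the level at which the energy is evaluated? What does each of the other levels do to it, and by what amount? A convention is needed before any answer: barriers are counted from the separated molecules; unless something else is named they are given in electronic energy, in the gas phase, at B3LYP-D3(BJ)/def2-SVP. That level is also the one at which the saddle point and the minima on both sides were optimised; every other level enters as a single-point energy on those structures.

The shifts are taken by name of the level, beginning with the two that share one name and differ in basis set. Set against B3LYP-D3(BJ)/def2-SVP, M06-2X/6-31G(d)//B3LYP-D3(BJ)/def2-SVP raises the barrier, counted from the separated molecules, by 1.5 kcal/mol, both in electronic energy in the gas phase. Set against B3LYP-D3(BJ)/def2-SVP, M06-2X/def2-TZVP//B3LYP-D3(BJ)/def2-SVP raises the barrier, counted from the separated molecules, by 5.4 kcal/mol, both in electronic energy in the gas phase. The next pair is treated in the same manner. Set against B3LYP-D3(BJ)/def2-SVP, PBE0-D3(BJ)/def2-SVP//B3LYP-D3(BJ)/def2-SVP lowers the barrier, counted from the separated molecules, by 2.1 kcal/mol, both in electronic energy in the gas phase. Set against B3LYP-D3(BJ)/def2-SVP, PBE0-D3(BJ)/def2-TZVP//B3LYP-D3(BJ)/def2-SVP raises the barrier, counted from the separated molecules, by 1.4 kcal/mol, both in electronic energy in the gas phase. One level remains. Set against B3LYP-D3(BJ)/def2-SVP, ωB97X-D/def2-TZVP//B3LYP-D3(BJ)/def2-SVP raises the barrier, counted from the separated molecules, by 7.4 kcal/mol, both in electronic energy in the gas phase.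

With the shifts stated, the barriers themselves can be set down for this one saddle point: keeping the structures of the saddle point and of the minima on both sides as B3LYP-D3(BJ)/def2-SVP gave them, the barrier in electronic energy above the separated molecules in the gas phase is 14.2 kcal/mol at B3LYP-D3(BJ)/def2-SVP, 15.8 kcal/mol at M06-2X/6-31G(d), 19.7 kcal/mol at M06-2X/def2-TZVP, 12.1 kcal/mol at PBE0-D3(BJ)/def2-SVP, 15.7 kcal/mol at PBE0-D3(BJ)/def2-TZVP and 21.6 kcal/mol at ωB97X-D/def2-TZVP.

The reaction energies belong to a separate question, namely what the ring closure returns once both new bonds are made. At the level of the geometries the calculation yields a -36.5 kcal/mol reaction energy in electronic energy between the separate, relaxed molecules of the two sides at B3LYP-D3(BJ)/def2-SVP in the gas phase. The first pair of single-point levels gives a -43.8 kcal/mol reaction energy in electronic energy between the separate, relaxed molecules of the two sides at M06-2X/6-31G(d)//B3LYP-D3(BJ)/def2-SVP in the gas phase and a -37.1 kcal/mol reaction energy in electronic energy between the separate, relaxed molecules of the two sides at M06-2X/def2-TZVP//B3LYP-D3(BJ)/def2-SVP in the gas phase. For the second pair the computed values are a -47.1 kcal/mol reaction energy in electronic energy between the separate, relaxed molecules of the two sides at PBE0-D3(BJ)/def2-SVP//B3LYP-D3(BJ)/def2-SVP in the gas phase and a -39.8 kcal/mol reaction energy in electronic energy between the separate, relaxed molecules of the two sides at PBE0-D3(BJ)/def2-TZVP//B3LYP-D3(BJ)/def2-SVP in the gas phase. The remaining level has a -38.3 kcal/mol reaction energy in electronic energy between the separate, relaxed molecules of the two sides at ωB97X-D/def2-TZVP//B3LYP-D3(BJ)/def2-SVP in the gas phase.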